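Read the structures outward from the nitrogen: `CO/[C:9](=[C:5](\C)[CH-:8][N+:4]#[C:7]C)[CH3:6]>>CO[C:9](/[C:5](C)=[CH:8]\[N:4]=[CH:7]\C)=[CH2:6]`. N4 carries the formal positive charge and is bound to C7, which bears a methyl group, and to C8, which bears one hydrogen and the formal negative charge. C8 is attached to C5, and C5 bears a methyl group of its own. C5 is double-bonded to C9, which carries a methoxy group and the methyl carbon C6. One of the hydrogens on C6 is H6.

What must change? The H6-C6 bond breaks and the H6-C7 bond forms. In the same step, C6-C9 rises to a double bond, C9-C5 drops to a single bond, C5-C8 rises to a double bond and N4-C7 drops from a triple to a double bond. The step drawn here, read from left to right, is a [1,6] shift of hydrogen from a methyl group, cis to the dipole on the far carbon of the vinyl group, to the nitrile carbon of a C-vinyl nitrile ylide, giving a 2-azatriene.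

How high is the saddle point between these two minima? The one saddle point can be quoted as several numbers. Throughout, energies are given in electronic energy at ωB97M-V/def2-TZVP//B3LYP-D3(BJ)/def2-SVP in the gas phase and a barrier is counted from the minimum at the reactant end of the path, unless something else is named. On that footing, the calculation finds a 12.3 kcal/mol barrier in electronic energy above the minimum at the reactant end of the path at ωB97M-V/def2-TZVP//B3LYP-D3(BJ)/def2-SVP in the gas phase.

What becomes of this barrier once the vibrations count? The first kind of energy to try has a 10.2 kcal/mol barrier in electronic energy with zero-point energy above the minimum at the reactant end of the path at ωB97M-V/def2-TZVP//B3LYP-D3(BJ)/def2-SVP in the gas phase. The barrier, counted from the minimum at the reactant end of the path, falls by 2.1 kcal/mol when electronic energy with zero-point energy takes the place of electronic energy at B3LYP-D3(BJ)/def2-SVP in the gas phase.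

And with enthalpy? The step now shows a 9.3 kcal/mol barrier in enthalpy above the minimum at the reactant end of the path at ωB97M-V/def2-TZVP//B3LYP-D3(BJ)/def2-SVP in the gas phase. The barrier, counted from the minimum at the reactant end of the path, falls by 3.0 kcal/mol when enthalpy takes the place of electronic energy at B3LYP-D3(BJ)/def2-SVP in the gas phase.

What does free energy give? Its activation term is the quantity that enters the rate constant of transition state theory, the cost of reaching the saddle point at a given temperature. For this hydrogen shift, the computed value is an 11.8 kcal/mol barrier in free energy (harmonic, 1 atm) above the minimum at the reactant end of the path at ωB97M-V/def2-TZVP//B3LYP-D3(BJ)/def2-SVP in the gas phase. The barrier, counted from the minimum at the reactant end of the path, moves by 0.5 kcal/mol when free energy (harmonic, 1 atm) takes the place of electronic energy at B3LYP-D3(BJ)/def2-SVP in the gas phase: the two values count as about the same.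

Does the treatment of the low modes change that value? The step has an 11.3 kcal/mol barrier in free energy (low modes after Grimme, 1 atm) above the minimum at the reactant end of the path at ωB97M-V/def2-TZVP//B3LYP-D3(BJ)/def2-SVP in the gas phase.

Which values belong to the other standard state? The harmonic treatment yields an 11.8 kcal/mol barrier in free energy (harmonic, 1 M) above the minimum at the reactant end of the path at ωB97M-V/def2-TZVP//B3LYP-D3(BJ)/def2-SVP in the gas phase, and the treatment of the low modes yields an 11.3 kcal/mol barrier in free energy (low modes after Grimme, 1 M) above the minimum at the reactant end of the path at ωB97M-V/def2-TZVP//B3LYP-D3(BJ)/def2-SVP in the gas phase. The barrier, counted from the minimum at the reactant end of the path, moves by 0.5 kcal/mol when free energy (harmonic, 1 M) takes the place of electronic energy at B3LYP-D3(BJ)/def2-SVP in the gas phase: the two values count as about the same.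

What if the structures stay as they are and only the method of the single-point energy changes? With the saddle point and the minima on both sides kept as optimised at B3LYP-D3(BJ)/def2-SVP, the barrier in electronic energy above the minimum at the reactant end of the path in the gas phase comes to 9.0 kcal/mol at B3LYP-D3(BJ)/def2-SVP, 9.1 kcal/mol at B3LYP-D3(BJ)/6-31G(d), 11.5 kcal/mol at M06-2X/6-31G(d), 13.0 kcal/mol at M06-2X/def2-TZVP and 12.3 kcal/mol at ωB97M-V/def2-TZVP.

How does each of these stand against the level of the geometry? The same basis-set question comes up for each one in turn. With B3LYP-D3(BJ)/def2-SVP as the reference, B3LYP-D3(BJ)/6-31G(d)//B3LYP-D3(BJ)/def2-SVP moves the barrier, counted from the minimum at the reactant end of the path, by no more than 0.1 kcal/mol, in electronic energy in the gas phase: the two values count as about the same. With B3LYP-D3(BJ)/def2-SVP as the reference, M06-2X/6-31G(d)//B3LYP-D3(BJ)/def2-SVP gives a barrier, counted from the minimum at the reactant end of the path, that is 2.5 kcal/mol higher, in electronic energy in the gas phase. With B3LYP-D3(BJ)/def2-SVP as the reference, M06-2X/def2-TZVP//B3LYP-D3(BJ)/def2-SVP gives a barrier, counted from the minimum at the reactant end of the path, that is 4.0 kcal/mol higher, in electronic energy in the gas phase.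

Where does the step lead, once the former H6 sits on C7? The step shows a reaction energy of -21.4 kcal/mol in electronic energy between the minima at the two ends of the path at B3LYP-D3(BJ)/def2-SVP in the gas phase. The path ends with a reaction energy of -27.5 kcal/mol in electronic energy between the minima at the two ends of the path at ωB97M-V/def2-TZVP//B3LYP-D3(BJ)/def2-SVP in the gas phase.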